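Let me read the drawing: `C[N+:1](=[CH2:2])[CH2-:9].C[C:8]#[C:6]c1ccccc1F>>C[N:1]1[CH2:2][C:8](C)=[C:6](c2ccccc2F)[CH2:9]1`.

I take the left partner. N1 carries a methyl group and two further carbons, C2 and C9. C2 is a methylene end, double-bonded to N1. C9 is a methylene end too, single-bonded to N1, and it holds the formal negative charge. N1 holds the formal positive charge. Now the right partner. C8 and C6 share a triple bond. C8 carries a methyl group. C6 carries a phenyl ring, and that ring has a fluorine on the carbon next to the one joined to C6.

Now I read the product. C2 is joined to C8 there, so C2-C8 forms. C9 is joined to C6, so C9-C6 forms. That makes two new bonds. C2-N1 drops to a single bond. C8 and C6 share a double bond in the product, with the methyl group still on C8 and the fluorinated ring still on C6. The methyl group on C8 stands one bond from C2. The fluorinated ring on C6 stands one bond from C9. N1 and C9 carry no formal charge in the product. N1, C2, C8, C6 and C9 make up its ring of five atoms.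

The step drawn here, read from left to right, is a 1,3-dipolar cycloaddition of an azomethine ylide to an alkyne.

I fix my terms now. Unless the sentence names something else, read every energy as electronic energy at B3LYP-D3(BJ)/def2-SVP in the gas phase and every barrier as measured from the complex of the two partners. By bond order is meant the Wiberg bond order in the IAO basis, by charge the IAO charge.

I look at two pairs of atoms: C2 with C8, and C9 with C6. In the calculation, the point at 2% of the stretch of the path in which the bonds change has an electronic energy at B3LYP-D3(BJ)/def2-SVP in the gas phase of 1.9 kcal/mol above the complex of the two partners, with 2.76 Å for C2-C8 (bond order 0.08), 2.86 Å for C9-C6 (0.05).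

Where does the transition state lie? 25% of the stretch of the path in which the bonds change lies before the transition state.

In bond order, how far along does it stand? At the transition state the two forming bonds stand, on average, at 18% of their change in bond order; under 40% counts as early and over 60% as late, so it is early; the per cent of the stretch measures something else, the place on the way.

How high does it stand? The calculation gives a barrier of 3.4 kcal/mol above the complex of the two partners, in electronic energy at B3LYP-D3(BJ)/def2-SVP in the gas phase, and beside it stands a barrier of 5.1 kcal/mol above the complex of the two partners, in electronic energy at ωB97M-V/def2-TZVP//B3LYP-D3(BJ)/def2-SVP in the gas phase. The path runs in one stage.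

I return to C2-C8 and C9-C6. Then the point at 99% of the stretch of the path in which the bonds change has an electronic energy at B3LYP-D3(BJ)/def2-SVP in the gas phase of 57.4 kcal/mol below the complex of the two partners, with 1.55 Å for C2-C8 (bond order 0.97), 1.58 Å for C9-C6 (0.94).

The point at 99% of that stretch is not the path's end: its energy stands 18.5 kcal/mol above the minimum at the product end of the path. The step has a reaction energy that comes to -75.9 kcal/mol between the minima at the two ends of the path, in electronic energy at B3LYP-D3(BJ)/def2-SVP in the gas phase.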